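Let us put the step on the board: `N12C([C@H](CN2CC(=C1[C@]([O-:8])([NH2+:10]CCC)OCC(F)(F)F)C(F)(F)F)NC(/C(=N\OC)c1csc(n1)N)=O)=O.c1[nH:6][c:1](ccc1)=[O:3]>>FC(CO[C@@]([NH:10]CCC)(C1=C(C(F)(F)F)CN2N1C([C@@H](NC(/C(=N\OC)c1nc(N)sc1)=O)C2)=O)[OH:8])(F)F.[c:1]1([OH:3])cccc[n:6]1`.

The forecaster thought at once that separated charges on atoms bound to the same carbon would be very costly in the gas phase. It reasoned that the substrate should lie high for that reason.

Now we read the drawing ourselves. In the substrate, N10 carries H10 and a formal positive charge, and O8 carries a formal negative charge. Both N10 and O8 sit on one tetrahedral carbon, which also bears the trifluoroethoxy group and the ring system. In the pyridone, N6 carries H6, and O3 is the carbonyl oxygen on C1, next to N6. Two bonds form, O8-H6 and H10-O3, and two break, N10-H10 and N6-H6. The change drawn is a proton relay by way of 2-pyridone that turns a zwitterionic tetrahedral adduct into the neutral one.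

Back to the forecaster's reasoning. The forecaster judged O8 to be extremely basic even with the trifluoroethoxy group nearby. It argued that the ammonium at N10 would be unusually acidic because its carbon carried two oxygens and an electron-withdrawing vinyl group. The forecaster concluded that both transfers would be strongly downhill even after paying for the hydroxypyridine tautomer, which it mistook for the less favourable one; on its own in the gas phase, that tautomer is slightly more stable than the pyridone. It expected a small barrier, with the cost mainly in reorganising the bridge and stretching the nitrogen-hydrogen bonds. The forecaster pictured H6 in the transition structure closer to O8 than to N6, driven by the naked alkoxide. It expected O8-H6 to be only modestly longer than a normal hydroxyl bond. It expected N10-H10 to be clearly stretched but not broken, because the charge pair formed after H6 moves should collapse readily.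

Now we turn to the calculation: the zero is the reactant-side minimum, with gas-phase electronic energy; in that minimum the molecules lie together as one complex. The source of the coordinates and energies is the neural network potential OrbMol v2.

For the balance of the whole step we have a reaction energy that comes to -0.7 kcal/mol between the path's two minima, the products lying together as one complex. At this level and from this zero, the step is less downhill than the forecaster expected. For the height of the saddle point we write down a barrier that comes to 5.6 kcal/mol. The blind forecast of 2.5 kcal/mol for the barrier proved 3.1 kcal/mol too low. The start is one located arrangement of the partners, in one conformer, which need not be the lowest.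

Next we look at the protons, and we begin with H6 and its two partners, N6 and O8. On the nitrogen side we write N6-H6 at 1.05 Å at the reactant end of the path beside N6-H6 of length 1.29 Å at the saddle. On the oxygen side we note O8-H6 of length 1.00 Å at the end of the path, against O8-H6 at 1.19 Å at the saddle point. The guess of 1.12 Å for O8-H6 proved 0.07 Å too short.

Now for H10, and its new partner O3. The board gets H10-O3 at 1.00 Å at the end of the path, against H10-O3 at 1.27 Å in the transition structure. Setting the two oxygen contacts side by side, H10-O3 at the transition state, 1.27 Å, is longer than O8-H6, 1.19 Å.

Lengths alone give us one kind of description, so let us add a second. Bond orders are Wiberg's, by GFN2-xTB. Around H6 the saddle point has O8-H6 with a bond order of 0.45 in the transition state and N6-H6 with a bond order of 0.42. Around H10 it has H10-O3 with a bond order of 0.38 and N10-H10 with a bond order of 0.49. In the pyridone ring we add O3-C1 with a bond order of 1.33.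

One length remains on our list, the one between N10 and H10. We write N10-H10 at 1.05 Å at the path's start beside N10-H10 of length 1.23 Å in the transition state. The forecast of 1.20 Å for N10-H10 came out 0.03 Å too short. The potential was built to copy ωB97M-V in def2-TZVPD. To match DFT on like steps, the energy of the saddle point was lowered by three tenths of a kcal/mol. Zero-point energy is left out of the electronic energies, and a hydrogen moves in this step. Not drawn is a hydrogen bond at all three points, from a hydrogen on nitrogen of the substrate to a carbonyl oxygen of the substrate.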